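`CS[C:5]1=[CH:3][C@H:9]2[C:2](=O)[O:4][C@:6]1(c1ccccc1)[CH:10]=[CH:1]2`

I look at the groups before anything else. The phenyl group sits on C6, and C6 also carries O4. The methylthio group sits on the neighbouring C5. C9 carries one hydrogen and the carbonyl carbon C2. C2 is bonded to O4, so C2 and O4 form a bridge from C9 to C6. The whole step, with labels on the reacting atoms, is `CS[C:5]1=[CH:3][C@H:9]2[C:2](=O)[O:4][C@:6]1(c1ccccc1)[CH:10]=[CH:1]2>>O=[C:2]=[O:4].CS[c:5]1[c:6](-c2ccccc2)[cH:10][cH:1][cH:9][cH:3]1`. The step drawn here, read from left to right, is a retro-Diels-Alder loss of carbon dioxide from the bicyclic adduct of a 2-pyrone and an alkyne. Two bonds must break: C9-C2 and C6-O4. C2 and O4 then leave as carbon dioxide. C9, C3, C5, C6, C10 and C1 stay behind as a benzene ring that bears both groups.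

Now my questions. How high is the saddle point? Which of several numbers do I call the barrier? How far does that number move with the kind of energy, with the level, with the medium?

I fix my convention here: the level is ωB97M-V/def2-TZVP//B3LYP-D3(BJ)/def2-SVP in the gas phase and the energies are given in electronic energy, unless something else is named; a barrier is counted from the reactant at its lowest located minimum. I start from the bare electronic energy. The calculation finds a barrier in electronic energy above the reactant at its lowest located minimum at ωB97M-V/def2-TZVP//B3LYP-D3(BJ)/def2-SVP in the gas phase that comes to 18.9 kcal/mol. Zero-point energy is my next stop. With it, the step has a barrier in electronic energy with zero-point energy above the reactant at its lowest located minimum at ωB97M-V/def2-TZVP//B3LYP-D3(BJ)/def2-SVP in the gas phase that comes to 17.4 kcal/mol. Then I move on to enthalpy. I write down a barrier in enthalpy above the reactant at its lowest located minimum at ωB97M-V/def2-TZVP//B3LYP-D3(BJ)/def2-SVP in the gas phase that comes to 17.6 kcal/mol. Free energy comes next, in its harmonic form. Here the step shows a barrier in free energy (harmonic, 1 atm) above the reactant at its lowest located minimum at ωB97M-V/def2-TZVP//B3LYP-D3(BJ)/def2-SVP in the gas phase that comes to 17.2 kcal/mol.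

I now change how the soft vibrations are treated. The treatment of low modes after Grimme places the entropy of each vibration between that of a harmonic oscillator and that of a free rotor, the softer the vibration the closer to the rotor, while zero-point energy and enthalpy stay harmonic. With this treatment I note a barrier in free energy (low modes after Grimme, 1 atm) above the reactant at its lowest located minimum at ωB97M-V/def2-TZVP//B3LYP-D3(BJ)/def2-SVP in the gas phase that comes to 17.3 kcal/mol.

The standard state is my last switch. For the harmonic case I note a barrier in free energy (harmonic, 1 M) above the reactant at its lowest located minimum at ωB97M-V/def2-TZVP//B3LYP-D3(BJ)/def2-SVP in the gas phase that comes to 17.2 kcal/mol. For the treatment after Grimme I note a barrier in free energy (low modes after Grimme, 1 M) above the reactant at its lowest located minimum at ωB97M-V/def2-TZVP//B3LYP-D3(BJ)/def2-SVP in the gas phase that comes to 17.3 kcal/mol.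

Next I keep the geometries and change the level. On the geometries optimised at B3LYP-D3(BJ)/def2-SVP, the saddle point's and those of the minima on both sides, the barrier in electronic energy above the reactant at its lowest located minimum in the gas phase comes to 13.8 kcal/mol at B3LYP-D3(BJ)/def2-SVP, 19.4 kcal/mol at M06-2X/def2-TZVP, 17.6 kcal/mol at PBE0-D3(BJ)/def2-SVP, 16.9 kcal/mol at ωB97X-D/6-311+G(d,p) and 18.9 kcal/mol at ωB97M-V/def2-TZVP. I take the levels one at a time. Set against B3LYP-D3(BJ)/def2-SVP, M06-2X/def2-TZVP//B3LYP-D3(BJ)/def2-SVP raises the barrier, counted from the reactant at its lowest located minimum, by 5.7 kcal/mol, both in electronic energy in the gas phase. Likewise, set against B3LYP-D3(BJ)/def2-SVP, PBE0-D3(BJ)/def2-SVP//B3LYP-D3(BJ)/def2-SVP raises the barrier, counted from the reactant at its lowest located minimum, by 3.8 kcal/mol, both in electronic energy in the gas phase. And set against B3LYP-D3(BJ)/def2-SVP, ωB97X-D/6-311+G(d,p)//B3LYP-D3(BJ)/def2-SVP raises the barrier, counted from the reactant at its lowest located minimum, by 3.1 kcal/mol, both in electronic energy in the gas phase.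

The medium is my final question. Going from the gas phase to a conductor-like polarizable continuum model of acetonitrile at B3LYP-D3(BJ)/def2-SVP, in electronic energy, lowers the barrier, counted from the reactant at its lowest located minimum, by 2.0 kcal/mol. With the second model of that solvent, going from the gas phase to the SMD (solvation model based on density) continuum model of acetonitrile at B3LYP-D3(BJ)/def2-SVP, in electronic energy, lowers the barrier, counted from the reactant at its lowest located minimum, by 1.6 kcal/mol. I turn to the other solvent. Going from the gas phase to a conductor-like polarizable continuum model of toluene at B3LYP-D3(BJ)/def2-SVP, in electronic energy, lowers the barrier, counted from the reactant at its lowest located minimum, by 1.1 kcal/mol. With its second model, going from the gas phase to the SMD (solvation model based on density) continuum model of toluene at B3LYP-D3(BJ)/def2-SVP, in electronic energy, moves the barrier, counted from the reactant at its lowest located minimum, by 0.8 kcal/mol, which counts as about the same.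

Now I look at where the step leads. The step shows a -52.6 kcal/mol reaction energy in electronic energy between the minima at the two ends of the path at B3LYP-D3(BJ)/def2-SVP in the gas phase. The step also shows a -45.7 kcal/mol reaction energy in electronic energy between the minima at the two ends of the path at ωB97M-V/def2-TZVP//B3LYP-D3(BJ)/def2-SVP in the gas phase.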